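`C[C:9](C(N)(N)C[CH3:6])=[O:4]`

Three bonds have to be made or broken, C6-C9, O4-H6 and C6-H6, in this reaction: `C[C:9](C(N)(N)C[CH3:6])=[O:4]>>C[C:9]1([OH:4])C(N)(N)C[CH2:6]1`. In this step a carbon-carbon bond forms, a hydrogen-oxygen bond forms, a carbon-hydrogen bond breaks and a carbon-oxygen double bond becomes a single bond; the steps of its class, steps that start from one molecule, taken from two public data sets and computed anew, all share this pattern of bonds between the same elements. In the steps of one class the same bonds change and the same ones share an atom; the members have at most 10 non-hydrogen atoms.

What do you have at the start? One molecule, an open-chain ketone. Its carbonyl carbon C9 holds O4 by a double bond and also bears a methyl group and a neighbouring carbon with two amino groups. That neighbouring carbon carries an ethyl group as well, and the terminal carbon of the ethyl group is C6, a methyl carbon with H6 among its three hydrogens. Where does H6 go? C6-H6 breaks and O4-H6 forms, which puts H6 on the carbonyl oxygen. And what does C6 bond to in its place? You can read that off the labels: C6-C9 forms, and C9-O4 drops to a single bond. At the saddle point, the reacting atoms C6, H6, O4 and C9 form a ring of four atoms. What is new in the product? It has a ring of four carbon atoms, in which C6 is now a methylene carbon and C9 bears the methyl group and a hydroxyl group made of O4 and the former H6.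

In this class one molecule passes through the saddle point; level, geometries and harmonic frequencies: B3LYP-D3(BJ)/def2-SVP, gas phase; both barriers count from the minimum at the reactant end of the path. The zero-point energy is the vibrational energy left at absolute zero; the saddle point's share less the starting point's is added to the electronic barrier. This step's barrier is 88.3 kcal/mol in electronic energy and 84.7 kcal/mol with zero-point energy: a correction of -3.6 kcal/mol. Among 96 steps of this class the correction runs from -4.5 kcal/mol to -2.6 kcal/mol in four cases of five, with -3.5 kcal/mol as its median; the step told here lies inside that range. With only the electronic barrier of a further step in hand: take off 3.5 kcal/mol, keep 1.0 kcal/mol as margin; at least four of five counted steps lay inside. Here: 84.8 kcal/mol with the median correction, 84.7 kcal/mol by the calculation: 0.1 kcal/mol apart, inside the margin.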